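`[H]/N=[C:8](\N)[C:3](=C)[N:9]=[O:5]`

Student: What happens in this rearrangement, and how does its barrier come out when the level of theory is changed?

Tutor: Begin with the bonds. C8-N9 forms and C8-C3 breaks. Here is the whole step with its labels: `[H]/N=[C:8](\N)[C:3](=C)[N:9]=[O:5]>>[H]/N=[C:8](\N)[N+:9]([O-:5])=[C:3]=C`. In the reactant `[H]/N=[C:8](\N)[C:3](=C)[N:9]=[O:5]`, the amidine carbon C8 is bonded to C3, and C3 carries both a terminal methylene group and the nitroso nitrogen N9, which is doubly bonded to O5. In the product `[H]/N=[C:8](\N)[N+:9]([O-:5])=[C:3]=C`, C8 is attached to N9. The amidine group has therefore moved from one atom to its neighbour. As drawn, N9-O5 drops to a single bond, with a positive formal charge on N9 and a negative one on O5, while C3-N9 rises to a double bond. C3 keeps its double bond to the methylene carbon, so it ends up with two double bonds.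

At the saddle point, C8, C3 and N9 form a three-membered ring of reacting atoms, and the changing bond to O5 lies outside that ring.

The saddle point and the minima on both sides of it were optimised at B3LYP-D3(BJ)/def2-SVP. Every other level is a single point on those geometries. Now the questions. How high is the climb at the geometry's own level? What does each of the other levels give for it?

A convention comes ahead of any energy: unless something else is named, an energy here is an electronic energy at B3LYP-D3(BJ)/def2-SVP in the gas phase, and a barrier is counted from the minimum at the reactant end of the path.

For the migration of C8, the calculation finds a barrier of 64.8 kcal/mol in electronic energy above the minimum at the reactant end of the path at B3LYP-D3(BJ)/def2-SVP in the gas phase. The product side comes with a reaction energy in electronic energy between the minima at the two ends of the path at B3LYP-D3(BJ)/def2-SVP in the gas phase that comes to 20.0 kcal/mol.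

Take next the same functional and basis set with the dispersion term left out. That single point yields a barrier of 64.4 kcal/mol in electronic energy above the minimum at the reactant end of the path at B3LYP/def2-SVP//B3LYP-D3(BJ)/def2-SVP in the gas phase. As for the term itself, at B3LYP-D3(BJ)/def2-SVP, in electronic energy, the D3(BJ) dispersion term moves the barrier, counted from the minimum at the reactant end of the path, by 0.4 kcal/mol, which counts as about the same. The accompanying value for the two ends is a reaction energy in electronic energy between the minima at the two ends of the path at B3LYP/def2-SVP//B3LYP-D3(BJ)/def2-SVP in the gas phase that comes to 19.0 kcal/mol.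

The remaining level differs in functional and in basis set. Here the computed result is a barrier of 64.4 kcal/mol in electronic energy above the minimum at the reactant end of the path at M06-2X/def2-TZVP//B3LYP-D3(BJ)/def2-SVP in the gas phase, and beside it stands a reaction energy in electronic energy between the minima at the two ends of the path at M06-2X/def2-TZVP//B3LYP-D3(BJ)/def2-SVP in the gas phase that comes to 18.4 kcal/mol. Against the geometry's own level, in electronic energy in the gas phase, the change from B3LYP-D3(BJ)/def2-SVP to M06-2X/def2-TZVP//B3LYP-D3(BJ)/def2-SVP moves the barrier, counted from the minimum at the reactant end of the path, by 0.4 kcal/mol, which counts as about the same.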